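Student: Which bonds have to be made and broken in `CC(=O)[C:6]#[N+:2][O-:4].CC(C)[C:3]#[CH:7]>>CC(=O)[c:6]1[n:2][o:4][cH:7][c:3]1C(C)C`, and how far does its barrier depend on the kind of calculation?

Tutor: The bonds to make are C6-C3 and O4-C7, and both are new links between the two molecules. No bond has to break outright in the drawing, yet C6-N2 and C3-C7 are triple bonds in the reactants and ring bonds in the product.

As drawn, from left to right, this step is a 1,3-dipolar cycloaddition of a nitrile oxide to an alkyne.

In `CC(=O)[C:6]#[N+:2][O-:4]` the reacting part is a chain of three atoms: C6 is triple-bonded to N2, and N2 is singly bonded to O4. N2 bears a formal positive charge and O4 a formal negative one, and the molecule as a whole is neutral. C6 carries an acetyl group and no hydrogen, and the acetyl group keeps all its own bonds as drawn.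

In `[CH:7]#[C:3]C(C)C` the triple bond joins C3 and C7, at the end of the chain. C3 carries an isopropyl group, and C7 carries one hydrogen.

The drawing also fixes the pairing: C6 meets C3, the carbon with the isopropyl group, and O4 meets C7, the carbon with the hydrogen. At the saddle point C6, N2, O4, C7 and C3 form a ring of five atoms.

What is new in the product is a five-membered ring closed by C6-C3 and O4-C7, free of formal charges, with the acetyl group on C6, the isopropyl group on C3 and the hydrogen on C7.

The geometries come from B3LYP-D3(BJ)/def2-SVP; the barriers, electronic energies in the gas phase, count from the separated molecules. 8.0 kcal/mol at B3LYP-D3(BJ)/def2-SVP, 13.1 kcal/mol at ωB97M-V/def2-TZVP: this step's barrier moves by +5.1 kcal/mol between the two. Its class, 111 steps computed alike, has a median of +4.4 kcal/mol for that change, with eight of ten from +3.4 kcal/mol to +6.1 kcal/mol: this step lies inside that span. For a next step of this class computed alike: add the class's median to the barrier at B3LYP-D3(BJ)/def2-SVP and allow for 1.7 kcal/mol: in eight of ten or more of these steps the sum lay that near the barrier at ωB97M-V/def2-TZVP. For this step the sum is 12.4 kcal/mol and the barrier at ωB97M-V/def2-TZVP 13.1 kcal/mol: 0.7 kcal/mol apart, within the allowance; with nothing added the two barriers lie 5.1 kcal/mol apart; this step is itself among the 111 steps counted.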